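Two bonds are at stake on the board, in `C[SiH:5](C)[CH2:7]/[CH:3]=[CH:1]/c1cccnc1>>C[SiH:5](C)[C@H:1](c1cccnc1)[CH:3]=[CH2:7]`: Si5-C1 forms and Si5-C7 breaks. As drawn, from left to right, this step is a 1,3-silyl shift of an allylsilane. Let us read the structures slowly. The silicon carries two methyl groups and a hydrogen, and in the reactant it is attached to the methylene carbon C7. C7 is joined to C3, C3 is joined by a double bond to C1, and C1 bears the pyridine ring. In the product the silicon is attached to C1, at the other end of that three-carbon chain, and C7 has become a terminal methylene. In the same step C7-C3 rises to a double bond and C3-C1 drops to a single bond. C1 ends up as a stereocentre, carrying the silicon, a hydrogen, the ring and C3.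

So we have some questions to put up. How high is the saddle point between these two structures? From which minimum do we count it? What becomes of the number when we keep the geometries and change the level? And where does the step end, compared with where it began?

We need a convention before any number goes on the board. Barriers are counted from the reactant at its lowest located minimum; unless something else is named they are given in electronic energy, in the gas phase, at ωB97M-V/def2-TZVP//B3LYP-D3(BJ)/def2-SVP. On that count, the calculation places the saddle point at a barrier of 48.0 kcal/mol in electronic energy above the reactant at its lowest located minimum at ωB97M-V/def2-TZVP//B3LYP-D3(BJ)/def2-SVP in the gas phase.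

This is one molecule, with no partner to part from. Still, the path has a minimum of its own at the reactant end, and that gives us a second starting point. Counted from there, the same saddle point stands at a barrier of 47.6 kcal/mol in electronic energy above the minimum at the reactant end of the path at ωB97M-V/def2-TZVP//B3LYP-D3(BJ)/def2-SVP in the gas phase.

Now we hold the geometries still and change the energy evaluation. On the geometries optimised at B3LYP-D3(BJ)/def2-SVP, the saddle point's and those of the minima on both sides, the barrier in electronic energy above the reactant at its lowest located minimum in the gas phase comes to 48.1 kcal/mol at B3LYP-D3(BJ)/def2-SVP, 48.5 kcal/mol at B3LYP-D3(BJ)/6-31G(d), 47.1 kcal/mol at B3LYP-D3(BJ)/def2-TZVP, 46.3 kcal/mol at M06-2X/def2-TZVP and 48.0 kcal/mol at ωB97M-V/def2-TZVP. Let us set three of these against the geometry's own level, one at a time. Set against B3LYP-D3(BJ)/def2-SVP, B3LYP-D3(BJ)/6-31G(d)//B3LYP-D3(BJ)/def2-SVP moves the barrier, counted from the reactant at its lowest located minimum, by 0.4 kcal/mol, which counts as about the same, both in electronic energy in the gas phase. Keeping the same functional, set against B3LYP-D3(BJ)/def2-SVP, B3LYP-D3(BJ)/def2-TZVP//B3LYP-D3(BJ)/def2-SVP moves the barrier, counted from the reactant at its lowest located minimum, by 1.0 kcal/mol, which counts as about the same, both in electronic energy in the gas phase. With a different functional, set against B3LYP-D3(BJ)/def2-SVP, M06-2X/def2-TZVP//B3LYP-D3(BJ)/def2-SVP lowers the barrier, counted from the reactant at its lowest located minimum, by 1.8 kcal/mol, both in electronic energy in the gas phase.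

That leaves our final question, and for it we turn to the two ends of the path. The step has a 5.4 kcal/mol reaction energy in electronic energy between the minima at the two ends of the path at B3LYP-D3(BJ)/def2-SVP in the gas phase. The path ends on a 3.9 kcal/mol reaction energy in electronic energy between the minima at the two ends of the path at ωB97M-V/def2-TZVP//B3LYP-D3(BJ)/def2-SVP in the gas phase.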